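On the triazine `c1ccc(-[c:7]2nc[cH:6][n:8][n:4]2)cc1`, a phenyl group sits on C7, which stands between N4 and a further ring nitrogen, and a hydrogen sits on C6, next to N8. On the alkyne `[CH:1]#[C:3]C(F)(F)F`, a trifluoromethyl group sits on C3 and a hydrogen on C1. The step as drawn is `c1ccc(-[c:7]2nc[cH:6][n:8][n:4]2)cc1.FC(F)(F)[C:3]#[CH:1]>>FC(F)(F)[c:3]1[cH:6]cn[c:7](-c2ccccc2)[cH:1]1.[N:8]#[N:4]`.

As drawn, from left to right, this step is a Diels-Alder reaction of a triazine or pyridazine with an alkyne in which dinitrogen leaves in the same kinetic step. From the saddle point the path followed at this level leads down to the aromatic ring and dinitrogen and passes the bicyclic adduct's geometry without stopping at a minimum.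

What are the molecules on the two sides? The triazine is a six-membered ring of three nitrogen atoms and three carbon atoms, and the phenyl group is its one substituent. The alkyne is a terminal one. On the right stands `FC(F)(F)c1ccnc(-c2ccccc2)c1`, a pyridine: a six-membered ring with one nitrogen, carrying the phenyl group and the trifluoromethyl group. Beside it stands `N#N`, dinitrogen.

Which bonds are new? C7-C1 forms and C6-C3 forms, two new carbon-carbon bonds. The two alkyne carbons now stand in the ring of the pyridine, where C1 is joined to C7 and C3, and C3 is joined to C1 and C6.

Which bonds are gone? C7-N4 breaks and N8-C6 breaks, and these two nitrogen atoms, neighbours in the triazine ring, end up bonded to each other alone. N4-N8 is the triple bond of dinitrogen on the right. C1-C3, the triple bond of the alkyne on the left, is a ring bond of the pyridine.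

Where do the two substituents stand in the new ring? The phenyl group on C7 and the trifluoromethyl group on C3 stand on the two neighbours of C1.

The two levels differ in how the energy is computed, not in the structures: the geometries are those of B3LYP-D3(BJ)/def2-SVP; a reaction energy is the difference between the separate, relaxed molecules of the two sides; the energies are electronic, in the gas phase.

The reaction energy of this step is -104.9 kcal/mol at M06-2X/def2-TZVP, -105.6 kcal/mol at ωB97M-V/def2-TZVP, a shift of -0.7 kcal/mol.

For this class (156 counted steps), the same change of level shifts the reaction energy by -1.3 kcal/mol in the median, by -2.0 kcal/mol to -0.8 kcal/mol in eight of ten; among those counted, this step lies over that span.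

Given a further step of the class, take 1.3 kcal/mol off the value at M06-2X/def2-TZVP, and the result estimates that step's reaction energy at ωB97M-V/def2-TZVP, usually to within 0.7 kcal/mol (how far that span reaches from its median); that margin is on the change of level alone.

For this step the rule yields -104.9 kcal/mol less 1.3 kcal/mol, that is -106.2 kcal/mol, against -105.6 kcal/mol at ωB97M-V/def2-TZVP; the two values lie 0.6 kcal/mol apart, inside the margin; a step beyond the span's end nearer the median can still lie inside the margin, which is the span's longer side.

How often such an estimate holds was counted on some computed cases of the class; for further cases it may hold less often.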